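`C[CH:4]=[N+:9]=[N-:5].CCO[C:8]#[CH:1]>>CCO[C:8]1=[CH:1][N:5]=[N:9][C@@H:4]1C`

`CC(=O)[CH:4]=[N+:9]=[N-:5].CCO[C:8]#[CH:1]>>CCO[C:8]1=[CH:1][N:5]=[N:9][C@H:4]1C(C)=O`

Each of the two reactions drawn here, read from left to right, is a 1,3-dipolar cycloaddition of a diazo compound to an alkyne.

One group is swapped between these two drawings: the methyl member has a methyl group on C4, and the acetyl member has an acetyl group on that same carbon, joined through its carbonyl carbon, which also bears an oxygen and a methyl group. The rest of the setup is shared. C4 carries one hydrogen and is double-bonded to N9, and N9 is double-bonded to the end nitrogen N5, with a formal plus charge on N9 and a formal minus charge on N5. The partner in both reactions is the same alkyne, with C8 triple-bonded to C1, an ethoxy group on C8 and a hydrogen on C1.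

Two bonds form in each reaction: C4-C8 and N5-C1. No bond breaks outright as drawn. C4-N9 drops to a single bond, and C8-C1 drops to a double bond. C4 is an atom that gains a bond, so the swapped group sits directly on a reacting atom. Each product is a five-membered ring of C4, N9, N5, C1 and C8, with a double bond between the two nitrogens and a double bond between the two alkyne carbons. The ethoxy group stays on C8, and C4 is now a ring stereocentre holding one hydrogen and the methyl or acetyl group.

The two barriers have the same kind of zero: the separated molecules; every barrier below is computed at B3LYP-D3(BJ)/def2-SVP in the gas phase; which barrier is the lower is said only for gaps over 1.0 kcal/mol; both kinds of energy are computed on one set of geometries, optimised at B3LYP-D3(BJ)/def2-SVP, with the harmonic frequencies from there; a free energy here means 298.15 K and an ideal gas at 1 atm for every molecule; two freely moving molecules have become one body at the saddle point, which trades translation and rotation for vibration, and the free energy counts this trade where the electronic energy does not.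

In electronic energy the calculation gives 9.6 kcal/mol for the methyl member and 15.0 kcal/mol for the acetyl member, a gap of 5.4 kcal/mol with the methyl member as the lower.

For the methyl member the barrier in free energy is 23.1 kcal/mol, for the acetyl member it is 28.6 kcal/mol; the methyl member's is the lower by 5.5 kcal/mol.

From electronic energy to free energy the methyl member's barrier moves by +13.5 kcal/mol and the acetyl member's by +13.6 kcal/mol; the gap, the acetyl member's barrier less the methyl member's, goes from +5.4 kcal/mol to +5.5 kcal/mol: a move of 0.1 kcal/mol.

Taking the counted pairs of the class together, 327 pairs of 313 reactions, the same change of the kind of energy moves a barrier by 12.8 kcal/mol in the median and a pair's gap by 0.6 kcal/mol, sizes without sign; eight of ten gaps move by 1.1 kcal/mol or less; where the gap is called in electronic energy, in 226 pairs, the order holds in free energy in 196, turns in none and is too close to call in 30; the count takes in this pair too.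

As for a further pair of this class, the gap in electronic energy carries over to free energy as it is, within 1.1 kcal/mol in eight cases of ten; a barrier by itself moves by 12.8 kcal/mol in the median, at least twice as far as a gap (0.6 kcal/mol); the 1.1 kcal/mol comes from the spread of the gaps' moves and says nothing of the error of the harmonic treatment.

Here the gap moves by 0.1 kcal/mol, which is within the allowance of 1.1 kcal/mol; the methyl member has the lower barrier in electronic energy and in free energy alike: the order holds.

How often such an estimate holds was counted on some computed cases of the class; for further cases it may hold less often.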